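I start with the drawing: `C/[CH:9]=[N+:7](/C)[O-:4].CCC(=O)[C:5](C)=[CH2:2]>>CCC(=O)[C@:5]1(C)[O:4][N:7](C)[C@H:9](C)[CH2:2]1`. C9 bears a methyl group and a hydrogen. N7 bears a methyl group and O4. N7 carries the positive formal charge, and O4 carries the negative one. C5 bears a methyl group and a propanoyl group. C2 is a methylene end, double-bonded to C5.

As drawn, from left to right, this step is a 1,3-dipolar cycloaddition of a nitrone to an alkene.

I commit to the bonds. C9-C2 forms. O4-C5 forms. C9-N7 drops to a single bond. C2-C5 drops to a single bond. The product holds a five-membered ring.

Now the height of the climb. The forecaster reasoned that the ketone would make the alkene electron-poor. It expected the methyl group on C5 to slow the approach of O4. The ketone group on C5 would also have to be accommodated. The forecaster assumed that an attraction between the partners would bring the saddle point down relative to the separated molecules.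

Then the energy of the whole step. The forecaster reasoned that two new sigma bonds would replace the carbon-carbon pi bond and the nitrone pi system. It expected an exothermic step. The new quaternary centre and the lost conjugation of the ketone should take some of that energy back.

Now I need numbers. I take the exo transition state, with the ketone's carbonyl group s-cis to the reacting C2-C5 double bond. Here the level is ωB97M-V/def2-TZVP//B3LYP-D3(BJ)/def2-SVP in the gas phase, energies are told in electronic energy and a barrier is measured from the separated molecules, save where something else is named. The calculation finds a barrier of 12.3 kcal/mol at ωB97M-V/def2-TZVP//B3LYP-D3(BJ)/def2-SVP in the gas phase, in electronic energy, above the separated molecules. The blind forecast of 17.0 kcal/mol for the barrier in electronic energy above the separated molecules at ωB97M-V/def2-TZVP//B3LYP-D3(BJ)/def2-SVP in the gas phase proved 4.7 kcal/mol too high.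

How does that barrier depend on the method? I keep the geometries and swap the level. With the saddle point and the minima on both sides kept as optimised at B3LYP-D3(BJ)/def2-SVP, the barrier in electronic energy above the separated molecules in the gas phase comes to 5.0 kcal/mol at B3LYP-D3(BJ)/def2-SVP, 5.3 kcal/mol at B3LYP-D3(BJ)/6-31G(d), 11.0 kcal/mol at M06-2X/6-311+G(d,p), 11.6 kcal/mol at ωB97X-D/6-311+G(d,p) and 12.3 kcal/mol at ωB97M-V/def2-TZVP.

I set each one beside the geometry's own level. Set against B3LYP-D3(BJ)/def2-SVP, B3LYP-D3(BJ)/6-31G(d)//B3LYP-D3(BJ)/def2-SVP moves the barrier, counted from the separated molecules, by 0.3 kcal/mol: the two values count as about the same; both barriers are in electronic energy in the gas phase. Next, set against B3LYP-D3(BJ)/def2-SVP, M06-2X/6-311+G(d,p)//B3LYP-D3(BJ)/def2-SVP raises the barrier, counted from the separated molecules, by 6.0 kcal/mol; both barriers are in electronic energy in the gas phase. Then, set against B3LYP-D3(BJ)/def2-SVP, ωB97X-D/6-311+G(d,p)//B3LYP-D3(BJ)/def2-SVP raises the barrier, counted from the separated molecules, by 6.6 kcal/mol; both barriers are in electronic energy in the gas phase.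

Where does the step lead? I go to the end of the path. The step shows a reaction energy of -23.7 kcal/mol at ωB97M-V/def2-TZVP//B3LYP-D3(BJ)/def2-SVP in the gas phase, in electronic energy, between the minima at the two ends of the path. The calculation gives a reaction energy of -16.8 kcal/mol at B3LYP-D3(BJ)/def2-SVP in the gas phase, in electronic energy, between the minima at the two ends of the path. I note a reaction energy of -35.5 kcal/mol at ωB97M-V/def2-TZVP//B3LYP-D3(BJ)/def2-SVP in the gas phase, in electronic energy, between the separate, relaxed molecules of the two sides. The blind forecast of -30.0 kcal/mol for the reaction energy in electronic energy between the separate, relaxed molecules of the two sides at ωB97M-V/def2-TZVP//B3LYP-D3(BJ)/def2-SVP in the gas phase proved 5.5 kcal/mol too high.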